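The question is which bonds are made and which are lost in the step `O=[C:9]=[C:6](c1ccco1)/[CH:3]=[CH:2]\[CH:5]=[CH2:1]>>O=[C:9]1[CH2:1][CH:5]=[CH:2][CH:3]=[C:6]1c1ccco1`.

The step drawn here, read from left to right, is a six-electron ring closure of a dienylketene to a cyclohexa-2,4-dienone.

One bond has to be made, C9-C1, and no bond breaks outright. Along the chain the drawn orders change: C9-C6 drops to a single bond, C6-C3 rises to a double bond, C3-C2 drops to a single bond, C2-C5 rises to a double bond, and C5-C1 drops to a single bond. Both sides hold one neutral molecule of the same composition. On the left stands an open-chain molecule, a ketene with C9 as its central carbon and C6 as its substituted carbon. The diene attached at C6 ends in the methylene carbon C1. The double bond between C3 and C2 is drawn cis, with C6 and C5 on the same side of it. C6 bears a furyl group, attached through the ring carbon next to the furan oxygen. On the right, C9-C1 joins the two ends of the chain C9, C6, C3, C2, C5, C1, and a six-membered carbon ring closes. C9 is now a ketone carbonyl carbon, and C1 is a ring methylene group bonded to it, the one ring carbon in the product that has no double bond.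

The geometries, the harmonic frequencies and the energies all come from one level, B3LYP-D3(BJ)/def2-SVP in the gas phase; a reaction energy here is the product side's energy less the reactant side's, taken between the reactant and the product, each at its lowest located minimum; throughout this class one molecule becomes another; free energies are for ideal gases at 298.15 K, each species at 1 atm. A correction of +3.7 kcal/mol leads from this step's reaction energy of -33.0 kcal/mol in electronic energy to -29.3 kcal/mol in free energy. Zero-point energy and thermal enthalpy give +1.0 kcal/mol of the correction, the entropy term +2.7 kcal/mol. Across all classes, over 14,077 computed steps in which one molecule becomes another (none larger than 26 non-hydrogen atoms), around a median of 0.0 kcal/mol, four in five of the corrections lie from -1.7 kcal/mol to +2.8 kcal/mol; without a class to go by, the estimate is the electronic reaction energy itself, give or take 2.8 kcal/mol. +3.4 kcal/mol is the median correction of 127 counted steps of this one class; four in five of them lie from +2.6 kcal/mol to +4.3 kcal/mol; this step lies inside that range. The class's rule gives a further step's reaction energy in free energy as its electronic reaction energy plus 3.4 kcal/mol, give or take 0.9 kcal/mol, as far as that range reaches from the median; what the margin covers is the correction's spread, not the error of a reaction energy. Here the rule by the count of molecules leaves -33.0 kcal/mol as it stands, and the calculation gives -29.3 kcal/mol: a gap of 3.7 kcal/mol, outside that rule's margin of 2.8 kcal/mol. Worked with the class's median, -33.0 kcal/mol plus 3.4 kcal/mol comes to -29.6 kcal/mol, 0.3 kcal/mol from the computed -29.3 kcal/mol, inside the class's margin of 0.9 kcal/mol; of the two the class's rule lands nearer.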